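Every bond and every atom label survives this step, and the end carries the same drawing as the start. Compound P, `c1[c:8]([CH3:3])[c:7](-[c:10]2[cH:5]c(cc[c:1]2[O:4]C(F)(F)F)/C(C)=C/C(O)=O)[cH:9]c2N(C(=O)C(C)(C)Oc12)CC`, has its axis at C7-C10, where a benzene ring fused to a six-membered ring holding oxygen and nitrogen meets a second benzene ring. Compound Q, `n1c(csc1)NS(c1cc(c([O:11][c:18]2ccc([cH:15][c:20]2-[c:17]2[n:19](nn[cH:13]2)[CH3:16])F)cc1F)Cl)(=O)=O`, has its axis at C17-C20, where a five-membered ring with three nitrogens meets a benzene ring. In each the step is the passage of two linked aromatic rings through a common plane. All the figures below come from a single computational route. The origin of the structures and energies is OrbMol v2, a neural network potential. Around C7-C10 of compound P, C1 bears an ether oxygen, C5 bears a hydrogen, C8 bears a methyl group and C9 bears a hydrogen. Next to the axis of compound Q, C13 bears a hydrogen, N19 bears a methyl group, C15 bears a hydrogen and C18 bears an ether oxygen. The sets of neighbours are alike, each holding a methyl group, an ether oxygen and a pair of hydrogens. The differences at the axis lie in what carries them: the methyl group sits on a ring carbon in compound P and on a ring nitrogen in compound Q, and the ether oxygen bears a trifluoromethyl group in compound P and a benzene ring in compound Q. These molecules differ in more than the groups beside the axis. Away from the axis, compound P carries an unsaturated carboxylic acid chain and an ethyl group on its ring nitrogen, whereas compound Q carries a sulfonamide linked to a five-membered ring with sulfur and nitrogen. At the saddle point C8 of compound P faces C5 and C9 faces C1. At the transition state N19 of compound Q faces C15 and C13 faces C18. On one edge of each molecule, then, methyl hydrogens meet a ring hydrogen; on the other, a ring hydrogen meets an ether oxygen. Each molecule has one computed saddle point here, and more may exist. The account now turns to the energies and geometries, taking compound P first. Barriers count from the first minimum, in gas-phase electronic energy. The computation returns a climb of 13.0 kcal/mol to the saddle point for compound P. One starting conformer of each molecule was followed. The end minus the start of compound P is 0.3 kcal/mol, too little to call one the lower. At the transition state the twist about C7-C10 of compound P comes to 2°; it is about 60° in the first minimum and about 65° in the second minimum. On the edge where C8 of compound P faces C5, the closest contact at the transition state is H3···H5 at 1.88 Å. On the edge where C9 of compound P faces C1, the closest contact at the saddle point is H9···O4 at 1.99 Å. C7-C10 of compound P is 1.49 Å in the first minimum, 1.51 Å at the saddle and 1.49 Å in the second minimum. The potential aims to copy ωB97M-V in def2-TZVPD. The second case has a barrier of 3.2 kcal/mol for compound Q. End minus start of compound Q is 0.0 kcal/mol, too little to call one the lower. At the saddle point the angle between the two ring planes of compound Q comes to 0°; it is about 45° in the first minimum and about 55° in the second minimum. Where N19 of compound Q passes C15, the nearest approach is H16···H15 at 2.10 Å. Where C13 of compound Q passes C18, the nearest approach is H13···O11 at 2.25 Å. C17-C20 of compound Q keeps the value 1.47 Å from start to end. The barrier of compound P is 9.8 kcal/mol higher than that of compound Q.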